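`O=[C:9]1N[CH:5]=[C:2](O)C[O:8]1`

The bonds to be made and broken run between the labelled atoms C9, C5, C2 and O8 of this reaction: `O=[C:9]1N[CH:5]=[C:2](O)C[O:8]1>>O=[C:9]1N[CH:5]1[C:2]1(O)C[O:8]1`. The class of this step gathers steps that start from one molecule, drawn from a public data set and recomputed alike, in each of which, as here, a carbon-carbon bond forms, a carbon-oxygen bond forms, a carbon-oxygen bond breaks and a carbon-carbon double bond becomes a single bond. In the steps of one class the same bonds change and the same ones share an atom; the members have at most 10 non-hydrogen atoms. The reactant is a six-membered cyclic carbamate with an enol in its ring. C9 is the carbamate carbon: it carries the carbonyl oxygen and is bonded to the ring nitrogen and to the ring oxygen O8. The nitrogen bears a hydrogen and links C9 to C5, which bears a hydrogen of its own. C5 is double-bonded to C2, and C2 carries the hydroxyl group of the enol and a methylene group bonded to O8. In the step, C9-O8 breaks and the six-membered ring opens. C9-C5 forms, C2-O8 forms, and C2-C5 drops to a single bond. At the saddle point the reacting atoms C9, C5, C2 and O8 form a ring of four atoms. The product holds two new three-membered rings, linked by C2-C5: an aziridinone made of C9, the nitrogen and C5, and an epoxide made of C2, O8 and the methylene carbon. C2 is now the epoxide carbon with the hydroxyl group, and C5 is the aziridinone carbon bonded to it. Both barriers are electronic energies in the gas phase, counted from the minimum at the reactant end of the path, on geometries from B3LYP-D3(BJ)/def2-SVP. This step's barrier is 90.9 kcal/mol at B3LYP-D3(BJ)/def2-SVP and 90.7 kcal/mol at ωB97M-V/def2-TZVP: it moves by -0.2 kcal/mol. In its class, 125 steps computed alike, the same change comes to +0.1 kcal/mol in the median and to between -1.9 kcal/mol and +3.1 kcal/mol in eight of ten: this step lies inside that span. In the median the class hardly moves, by +0.1 kcal/mol: what matters is the allowance; what carries over to a next step computed alike is the barrier at B3LYP-D3(BJ)/def2-SVP plus the class's median, with an allowance of 3.0 kcal/mol, as an estimate of the barrier at ωB97M-V/def2-TZVP: in the class itself that held for eight of ten or more of the steps. With nothing added this step's barriers at B3LYP-D3(BJ)/def2-SVP and at ωB97M-V/def2-TZVP lie 0.2 kcal/mol apart; once the median is added the distance is 0.3 kcal/mol (the sum: 91.0 kcal/mol): within the allowance; for this one step adding the median widens the miss. This step is one of the 125 steps counted.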